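Start with what sits on the reacting atoms in `O=[C:8]=[CH:1]Br.N#Cc1cccc([CH:6]=[O:3])c1>>N#Cc1cccc([C@@H:6]2[C@@H:1](Br)[C:8](=O)[O:3]2)c1`. As drawn, from left to right, this step is a [2+2] cycloaddition of a ketene with a carbonyl compound to a beta-lactone.

Ketene partner, `O=[C:8]=[CH:1]Br`: C1 carries one bromine and one hydrogen. C8 carries no substituent, just its two double bonds, one to C1 and one to the unlabelled oxygen.

Carbonyl partner, `N#Cc1cccc([CH:6]=[O:3])c1`: an aldehyde. C6 bears one hydrogen and an aromatic ring, and O3 bears nothing beyond its double bond to C6. That ring is a six-membered benzene ring with a cyano group on it. One ring atom stands between the carbon carrying C6 and the carbon carrying the cyano group, so the two substituents are meta to each other. The cyano group sits on none of the reacting atoms.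

Now pair up the atoms. The bond C1-C6 forms, joining the bromine-bearing ketene carbon to the aldehyde carbon. The bond C8-O3 forms, joining the other ketene carbon to the aldehyde oxygen. C1-C8 drops to a single bond. C6-O3 drops to a single bond. Both of those pairs stay bonded.

What is new in `N#Cc1cccc([C@H:6]2[O:3][C:8](=O)[C@@H:1]2Br)c1` is a four-membered ring of three carbons and one oxygen, closed by the two new bonds. C8 is now a lactone carbonyl carbon, still double-bonded to the unlabelled oxygen. O3 is the ring oxygen. C1 holds its bromine and hydrogen, C6 its hydrogen and aromatic ring, and both are drawn as defined stereocentres.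

On geometries from B3LYP-D3(BJ)/def2-SVP throughout: electronic energies in the gas phase, with barriers from the separated molecules. From B3LYP-D3(BJ)/def2-SVP to B3LYP-D3(BJ)/def2-TZVP this step's barrier goes from 11.9 kcal/mol to 14.3 kcal/mol: by +2.4 kcal/mol. Over 357 steps of the class, computed alike, that change has a median of +3.0 kcal/mol; its middle eight tenths run from +2.2 kcal/mol to +4.1 kcal/mol: this step lies inside that span. In eight of ten or more of these steps the class's median, added to the barrier at B3LYP-D3(BJ)/def2-SVP, gave the barrier at B3LYP-D3(BJ)/def2-TZVP to within 1.1 kcal/mol: on a next step of the class computed alike allow for that much. For this step too the sum came within the allowance: 14.9 kcal/mol, 0.6 kcal/mol from its barrier at B3LYP-D3(BJ)/def2-TZVP.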